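What sits on the atoms that react? The reaction as drawn is `Clc1ccccc1[N:3]=[N+:9]=[N-:1].O=C(C(F)(F)F)[CH:7]=[CH2:8]>>O=C(C(F)(F)F)[C@@H:7]1[N:3](c2ccccc2Cl)[N:9]=[N:1][CH2:8]1`. N3 carries the aryl ring, whose chlorine stands ortho to the azide. N1 is the terminal nitrogen of the azide, with a formal negative charge, and N9 is the central nitrogen, with a formal positive charge. C7 carries the carbonyl group, and the trifluoromethyl group stands on that carbonyl carbon. C8 is the methylene end of the alkene. The new bonds are N3-C7 and N1-C8, and the product holds a ring of five atoms. As drawn, from left to right, this step is a 1,3-dipolar cycloaddition of an azide to an alkene.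

What could one ask of these structures before any calculation? The forecaster reasoned that the trifluoromethyl ketone was a very strong acceptor. That group should pull the empty orbital of the alkene down and narrow its gap to the filled orbital of the azide. The forecaster concluded that the addition should run faster than with an unactivated alkene. The forecaster reasoned that two pi bonds would become two sigma bonds while one nitrogen-nitrogen double bond stayed. It expected the azide to give up its own stabilisation, and it reasoned that this should trim the energy released.

A number means little until its terms are fixed: energies are given in electronic energy at ωB97M-V/def2-TZVP//B3LYP-D3(BJ)/def2-SVP in the gas phase and a barrier is counted from the separated molecules, unless something else is named. The calculation then has a 14.9 kcal/mol barrier at ωB97M-V/def2-TZVP//B3LYP-D3(BJ)/def2-SVP in the gas phase, in electronic energy, above the separated molecules. The blind forecast of 15.0 kcal/mol for the barrier in electronic energy above the separated molecules at ωB97M-V/def2-TZVP//B3LYP-D3(BJ)/def2-SVP in the gas phase turned out 0.1 kcal/mol too high, which counts as a hit.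

What does a barrier of that kind leave out? Zero-point energy is the vibrational energy that a molecule keeps even at absolute zero, and bare electronic energy ignores it. Once it is counted, the saddle point stands at a 16.2 kcal/mol barrier at ωB97M-V/def2-TZVP//B3LYP-D3(BJ)/def2-SVP in the gas phase, in electronic energy with zero-point energy, above the separated molecules. What about enthalpy? Here the same saddle point shows a 15.5 kcal/mol barrier at ωB97M-V/def2-TZVP//B3LYP-D3(BJ)/def2-SVP in the gas phase, in enthalpy, above the separated molecules.

And free energy, the next thing a sceptic asks for? The barrier, counted from the separated molecules, rises by 16.0 kcal/mol when free energy (harmonic, 1 atm) takes the place of electronic energy at B3LYP-D3(BJ)/def2-SVP in the gas phase. The calculation arrives at a 30.9 kcal/mol barrier at ωB97M-V/def2-TZVP//B3LYP-D3(BJ)/def2-SVP in the gas phase, in free energy (harmonic, 1 atm), above the separated molecules. Does that figure depend on how the low modes are handled? Treated after Grimme, they give a 31.3 kcal/mol barrier at ωB97M-V/def2-TZVP//B3LYP-D3(BJ)/def2-SVP in the gas phase, in free energy (low modes after Grimme, 1 atm), above the separated molecules. One choice remains open, the standard state. The harmonic treatment now yields a 29.0 kcal/mol barrier at ωB97M-V/def2-TZVP//B3LYP-D3(BJ)/def2-SVP in the gas phase, in free energy (harmonic, 1 M), above the separated molecules. The Grimme treatment yields a 29.4 kcal/mol barrier at ωB97M-V/def2-TZVP//B3LYP-D3(BJ)/def2-SVP in the gas phase, in free energy (low modes after Grimme, 1 M), above the separated molecules.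

Where does the step lead? The path ends on a reaction energy of -18.5 kcal/mol at ωB97M-V/def2-TZVP//B3LYP-D3(BJ)/def2-SVP in the gas phase, in electronic energy, between the minima at the two ends of the path. The geometry method shows a reaction energy of -12.3 kcal/mol at B3LYP-D3(BJ)/def2-SVP in the gas phase, in electronic energy, between the minima at the two ends of the path. The step also has a reaction energy of -28.0 kcal/mol at ωB97M-V/def2-TZVP//B3LYP-D3(BJ)/def2-SVP in the gas phase, in electronic energy, between the separate, relaxed molecules of the two sides. The blind forecast of -32.0 kcal/mol for the reaction energy in electronic energy between the separate, relaxed molecules of the two sides at ωB97M-V/def2-TZVP//B3LYP-D3(BJ)/def2-SVP in the gas phase turned out 4.0 kcal/mol too low.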